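`[CH:3]#[CH:2].CC(=O)OC[S:7][OH:4]`

Start with the two molecules as drawn. The alkyne is bare: C2 and C3 are joined by a triple bond, and each carries one hydrogen and no other group. In the second molecule, S7 has two neighbours. One is O4, which carries H4. The other is a methylene carbon, and that carbon bears the oxygen of an ester group, with an acetyl group at the far end.

The reaction as drawn is `[CH:3]#[CH:2].CC(=O)OC[S:7][OH:4]>>CC(=O)OC[S@:7]([CH:2]=[CH2:3])=[O:4]`.

In the product, S7 carries C2 as well as its methylene group and O4, and the former H4 stands on C3. C3-H4 forms, C2-S7 forms, and O4-H4 breaks.

The step drawn here, read from left to right, is a syn addition of a sulfenic acid to an alkyne over five centres, giving the vinyl sulfoxide.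

How high is the barrier of this step, and what happens to that number when the kind of energy or the starting point of the count changes?

The reference comes first: unless something else is named, barriers are counted from the separated molecules and given in electronic energy, in the gas phase, at ωB97M-V/def2-TZVP//B3LYP-D3(BJ)/def2-SVP. The calculation gives a 19.8 kcal/mol barrier above the separated molecules, in electronic energy at ωB97M-V/def2-TZVP//B3LYP-D3(BJ)/def2-SVP in the gas phase.

What happens when vibrations enter? Zero-point energy is the vibrational energy that a molecule retains in its lowest vibrational state. With that term included, the step has an 18.1 kcal/mol barrier above the separated molecules, in electronic energy with zero-point energy at ωB97M-V/def2-TZVP//B3LYP-D3(BJ)/def2-SVP in the gas phase.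

Enthalpy comes next, and here the step has a 17.3 kcal/mol barrier above the separated molecules, in enthalpy at ωB97M-V/def2-TZVP//B3LYP-D3(BJ)/def2-SVP in the gas phase.

And free energy? The saddle point now stands at a 27.8 kcal/mol barrier above the separated molecules, in free energy (harmonic, 1 atm) at ωB97M-V/def2-TZVP//B3LYP-D3(BJ)/def2-SVP in the gas phase.

Does the treatment of the low modes move that figure? Their treatment yields a 28.3 kcal/mol barrier above the separated molecules, in free energy (low modes after Grimme, 1 atm) at ωB97M-V/def2-TZVP//B3LYP-D3(BJ)/def2-SVP in the gas phase.

What does the standard state do? The harmonic treatment now yields a 25.9 kcal/mol barrier above the separated molecules, in free energy (harmonic, 1 M) at ωB97M-V/def2-TZVP//B3LYP-D3(BJ)/def2-SVP in the gas phase. The low-mode treatment yields a 26.4 kcal/mol barrier above the separated molecules, in free energy (low modes after Grimme, 1 M) at ωB97M-V/def2-TZVP//B3LYP-D3(BJ)/def2-SVP in the gas phase.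

From where is the barrier counted? The two molecules can first form a complex, and that minimum at the reactant end of the path is a starting point of its own. From there the step has a 22.9 kcal/mol barrier above the complex of the two partners, in electronic energy at ωB97M-V/def2-TZVP//B3LYP-D3(BJ)/def2-SVP in the gas phase. The same complex also carries a 23.6 kcal/mol barrier above the complex of the two partners, in free energy (harmonic, 1 M) at ωB97M-V/def2-TZVP//B3LYP-D3(BJ)/def2-SVP in the gas phase.

Where does the step lead?

The path ends with a -22.4 kcal/mol reaction energy between the minima at the two ends of the path, in electronic energy at ωB97M-V/def2-TZVP//B3LYP-D3(BJ)/def2-SVP in the gas phase.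

The step also has a -17.5 kcal/mol reaction energy between the minima at the two ends of the path, in electronic energy at B3LYP-D3(BJ)/def2-SVP in the gas phase.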